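The ring we are after has six atoms at the saddle point, and we read them off the step as drawn: `Cl/[CH:5]=[CH:7]/[CH:6]=[CH2:2].O=C1OCC[C:3]1=[CH2:9]>>O=C1OCC[C@@:3]12[C@H:5](Cl)[CH:7]=[CH:6][CH2:2][CH2:9]2`. Going round the reacting atoms, we pass C2, C6, C7, C5, C3 and C9. On the left we have a chain of four carbons, with the chlorine on C5 at one end and a methylene end at C2. On the right, C3 belongs to a five-membered ring and stands beside the carbonyl carbon, while C9 is a methylene end outside that ring. C2-C9 and C5-C3 are the two new bonds. C9-C3, C7-C5 and C2-C6 each drop to a single bond, and C6-C7 rises to a double bond. Then C3 stands in two rings at once, the old five-membered ring and a new six-membered ring. As drawn, from left to right, this step is a Diels-Alder reaction.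

We work from one set of structures: the saddle point and the minima on both sides are optimised at B3LYP-D3(BJ)/def2-SVP, and every other level is a single point on those structures. So we write some questions on the board. How far does each level shift the barrier? How high is the barrier at each level? And what reaction energy belongs to each? What follows is electronic energy at B3LYP-D3(BJ)/def2-SVP in the gas phase, with each barrier counted from the separated molecules, wherever nothing else is named.

We take the shifts now, and we begin with a change of basis set: going from B3LYP-D3(BJ)/def2-SVP to B3LYP-D3(BJ)/6-31G(d)//B3LYP-D3(BJ)/def2-SVP, in electronic energy in the gas phase, moves the barrier, counted from the separated molecules, by 0.5 kcal/mol: the two values count as about the same. Next we change the functional on the original basis set: going from B3LYP-D3(BJ)/def2-SVP to PBE0-D3(BJ)/def2-SVP//B3LYP-D3(BJ)/def2-SVP, in electronic energy in the gas phase, lowers the barrier, counted from the separated molecules, by 1.5 kcal/mol. The remaining two levels share a basis set, and we take them in turn. For the first of them, going from B3LYP-D3(BJ)/def2-SVP to M06-2X/def2-TZVP//B3LYP-D3(BJ)/def2-SVP, in electronic energy in the gas phase, raises the barrier, counted from the separated molecules, by 6.5 kcal/mol. For the second, going from B3LYP-D3(BJ)/def2-SVP to ωB97X-D/def2-TZVP//B3LYP-D3(BJ)/def2-SVP, in electronic energy in the gas phase, raises the barrier, counted from the separated molecules, by 9.0 kcal/mol.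

Now we write up the barriers themselves, in the same order. Our starting entry from the calculation is a barrier of 9.4 kcal/mol in electronic energy above the separated molecules at B3LYP-D3(BJ)/def2-SVP in the gas phase. Beside it we put a barrier of 9.9 kcal/mol in electronic energy above the separated molecules at B3LYP-D3(BJ)/6-31G(d)//B3LYP-D3(BJ)/def2-SVP in the gas phase. The next line on the board carries a barrier of 7.9 kcal/mol in electronic energy above the separated molecules at PBE0-D3(BJ)/def2-SVP//B3LYP-D3(BJ)/def2-SVP in the gas phase. Then we add a barrier of 15.9 kcal/mol in electronic energy above the separated molecules at M06-2X/def2-TZVP//B3LYP-D3(BJ)/def2-SVP in the gas phase. The column ends with a barrier of 18.4 kcal/mol in electronic energy above the separated molecules at ωB97X-D/def2-TZVP//B3LYP-D3(BJ)/def2-SVP in the gas phase.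

That leaves the whole step, from the two molecules on the left to the spiro product. The calculation gives a -47.7 kcal/mol reaction energy in electronic energy between the separate, relaxed molecules of the two sides at B3LYP-D3(BJ)/def2-SVP in the gas phase. Beside it we write a -46.7 kcal/mol reaction energy in electronic energy between the separate, relaxed molecules of the two sides at B3LYP-D3(BJ)/6-31G(d)//B3LYP-D3(BJ)/def2-SVP in the gas phase. Next comes a -57.2 kcal/mol reaction energy in electronic energy between the separate, relaxed molecules of the two sides at PBE0-D3(BJ)/def2-SVP//B3LYP-D3(BJ)/def2-SVP in the gas phase. Under that we note a -46.2 kcal/mol reaction energy in electronic energy between the separate, relaxed molecules of the two sides at M06-2X/def2-TZVP//B3LYP-D3(BJ)/def2-SVP in the gas phase. Our last entry is a -46.4 kcal/mol reaction energy in electronic energy between the separate, relaxed molecules of the two sides at ωB97X-D/def2-TZVP//B3LYP-D3(BJ)/def2-SVP in the gas phase.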